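Two bonds have to break in `C[C@H:4]1[C:3](=O)[O:7][CH2:6][CH:8]=[C:5]1C(F)(F)F>>C/[CH:4]=[C:5](\C(F)(F)F)[CH:8]=[CH2:6].O=[C:3]=[O:7]`: C4-C3 and C6-O7. No new link joins atoms that are apart in the reactant, and every other change is one of bond order. C4-C5 rises to a double bond. C8-C6 rises to a double bond. O7-C3 rises to a double bond. C5-C8 drops to a single bond.

What does the reactant look like? `C[C@H:4]1[C:3](=O)[O:7][CH2:6][CH:8]=[C:5]1C(F)(F)F` is a six-membered ring of C4, C3, O7, C6, C8 and C5. C3 is the carbonyl carbon of a cyclic ester, and O7 is the ring oxygen of that ester, bonded to the methylene carbon C6. C4 carries a methyl group and a hydrogen, and it is the one stereocentre as drawn. C5 carries the trifluoromethyl group and is joined to C8 by the one double bond between ring carbons. Every one of the six ring bonds of the reactant stands among the changes.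

Which fragments separate? With C4-C3 and C6-O7 broken, C3 leaves with both of its oxygens, and that unit is `O=[C:3]=[O:7]`, carbon dioxide. The carbonyl oxygen on C3 carries no label, and its bond to C3 stays a double bond.

What remains of the ring? The four carbons C4, C5, C8 and C6 stay joined as an open chain, and that chain is the diene `C/[CH:4]=[C:5](\C(F)(F)F)[CH:8]=[CH2:6]`. The methyl group stays on C4 and the trifluoromethyl group stays on C5. C6 is the methylene end of the diene.

How high is the barrier to this step?

Each number in a solvent rests on single points at the gas-phase geometries, in electronic energy at B3LYP-D3(BJ)/def2-SVP, and is set against the gas phase; the barrier is counted from the minimum at the reactant end of the path; up to 0.5 kcal/mol counts as about the same. The calculation finds a barrier of 42.1 kcal/mol in the gas phase. In acetonitrile the conductor-like model lowers the barrier by 0.4 kcal/mol and SMD lowers it by 0.1 kcal/mol: both count as about the same as in the gas phase. In toluene the conductor-like model lowers the barrier by 0.1 kcal/mol and SMD raises it by 0.2 kcal/mol: both count as about the same as in the gas phase. Acetonitrile and toluene leave the barrier about where the other does, 0.3 kcal/mol apart, both in the conductor-like model.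

How is charge shared out over the ring atoms on the way to the saddle point?

The charges are IAO charges. The labelled atoms are C3, C4, C5, C6, C8 and O7, the six ring atoms as drawn, and the bonds that change at them are C4-C3 and C6-O7, which break, C4-C5, C8-C6 and O7-C3, which rise to double bonds, and C5-C8, which drops to a single bond. Signs aside, the labelled atoms bear 0.11 e more charge at the transition state than at the reactant end of the path. In every 100 steps computed alike whose labelled atoms bear over 0.10 e more charge, signs aside, at the transition state, acetonitrile in the conductor-like model lowers the barrier in 64, raises it in 16 and leaves it about the same in 20: this step belongs to the 20 with about the same barrier; in SMD acetonitrile leaves this step's barrier about the same.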